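Notes to self on one change. The dipole is `O=C1CC[N+:1](=[CH2:9])[N-:3]1` in both members. Its ring has five atoms: a carbonyl carbon, two methylene carbons and two nitrogens. N1 carries the methylene end C9 and a formal plus charge, while N3 carries a formal minus charge and sits next to the carbonyl carbon. The alkene is `C[CH:7]=[CH2:8]` in the methyl member and `CNC(=O)[CH:7]=[CH2:8]` in the methylcarbamoyl member. The group that varies stands on C7, so it sits directly on a reacting atom, with its carbonyl carbon bonded to C7 in the methylcarbamoyl member. C8 is a methylene end in both. As drawn, C9-C8 forms and N3-C7 forms, C9-N1 drops to a single bond and C8-C7 drops to a single bond.

The forecaster reasoned that this dipole would act as a nucleophile and would react best with an electron-poor partner. It reasoned that a methyl group would do nothing to lower the alkene's lowest unoccupied orbital. The forecaster expected the methylcarbamoyl group to pull electron density out of the alkene and to lower that orbital. It concluded that the methylcarbamoyl member would have the lower barrier by a definite gap.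

The setting, unless another is named: electronic energy, ωB97M-V/def2-TZVP//B3LYP-D3(BJ)/def2-SVP, the gas phase, with a barrier measured from the separated molecules. The blind forecast that the methylcarbamoyl member would have the lower barrier holds: the barrier in electronic energy above the separated molecules at ωB97M-V/def2-TZVP//B3LYP-D3(BJ)/def2-SVP in the gas phase for the methylcarbamoyl member, 1.1 kcal/mol, is lower than that for the methyl member, 8.3 kcal/mol. On the size of the gap, the blind forecast of 4.5 kcal/mol for the gap by which the methylcarbamoyl member would lie below the other, both barriers taken in electronic energy above the separated molecules at ωB97M-V/def2-TZVP//B3LYP-D3(BJ)/def2-SVP in the gas phase, came out 2.7 kcal/mol too small. In the calculation, the barrier in electronic energy above the separated molecules at ωB97M-V/def2-TZVP//B3LYP-D3(BJ)/def2-SVP in the gas phase of the methylcarbamoyl member lies 7.2 kcal/mol below that of the methyl member.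

Now the transition states. The bond orders are of Wiberg's kind, in the IAO basis and the charges are IAO charges, at B3LYP-D3(BJ)/def2-SVP. Take N3-C7 now, the new bond at the carbon that carries the group. The two members are about the same in the N3-C7 distance, the charge on C9 and the charge on N3, all at the transition state. The other new bond is C9-C8. Here C9-C8 at the transition state of the methylcarbamoyl member, 2.13 Å, is shorter than that bond at the transition state of the methyl member, 2.17 Å. The transition state is early in both members.

Next, the two alkene carbons. At C7, the atom bearing the group, the charge on C7 at the transition state of the methyl member, -0.06 e, is more positive than that at the transition state of the methylcarbamoyl member, -0.14 e. At its methylene neighbour, the charge on C8 at the transition state of the methylcarbamoyl member, -0.29 e, is more positive than that at the transition state of the methyl member, -0.32 e.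

The step ends at the bicyclic products `C[C@H]1CCN2CCC(=O)N12` and `CNC(=O)[C@H]1CCN2CCC(=O)N12`, and for these the reaction energy in electronic energy between the separate, relaxed molecules of the two sides at ωB97M-V/def2-TZVP//B3LYP-D3(BJ)/def2-SVP in the gas phase for the methyl member, -46.7 kcal/mol, is higher than that for the methylcarbamoyl member, -49.5 kcal/mol. One more pair of barriers closes these notes: the barrier in electronic energy above the separated molecules at B3LYP-D3(BJ)/def2-SVP in the gas phase for the methylcarbamoyl member, -4.6 kcal/mol, is lower than that for the methyl member, 3.5 kcal/mol.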